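`c1(CN2C(=O)[CH2:4][N:3]([CH2:1][C@@H]2CCc2ccccc2)[C:5](=[O:2])[c:6]2nc3c(cccc3)[nH]2)cccc(C(F)(F)F)c1`

A: Start with the rings. A piperazinone ring sits at the centre. Its lactam nitrogen carries a benzyl group with a trifluoromethyl group on the benzene ring, the neighbouring ring carbon carries a phenylethyl chain, and the other ring nitrogen, N3, carries the carbonyl carbon C5, which joins C6 of a benzimidazole.

`c1(CN2C(=O)[CH2:4][N:3]([CH2:1][C@@H]2CCc2ccccc2)[C:5](=[O:2])[c:6]2nc3c(cccc3)[nH]2)cccc(C(F)(F)F)c1`

B: Which part moves?

A: The step is a turn about the bond from carbon to nitrogen of a tertiary amide. The bond is C5-N3, with O2 on C5 and the ring methylenes C1 and C4 on N3. C4 stands beside the lactam carbonyl, and C1 stands beside the carbon with the phenylethyl chain. In the form it leaves C4 stands on the side of O2, and in the form it reaches C1 does.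

B: Where do the numbers come from?

A: The neural network potential OrbMol v2 supplied both geometries and energies. A forecaster had this drawing and the motion to work from.

B: The forecaster read C4 as sitting beside the lactam carbonyl, which drew electron density away and made N3 a somewhat poorer donor, and so it took a little off the barrier. It saw C1 as a plainer methylene, a little more crowded by the carbon with the phenylethyl chain. On the acyl side it judged the benzimidazole electron-poor at its attachment carbon, which made C5 more demanding and strengthened the partial double bond, while conjugation with the ring steadied the planar start only modestly. It let these effects largely offset each other, and with nothing around the isolated molecule to steady the polar planar form, it placed the barrier among aryl-type tertiary amides, below simple alkyl amides. At the saddle it pictured the nitrogen lone pair leaving conjugation, N3 pyramidalising and the axis stretching. It thought the start gained a mild contact between the more acidic hydrogens of C4 and O2, and it took the end to be slightly higher.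

A: Now the calculation. The potential approximates ωB97M-V with def2-TZVPD. Here is the scale for what follows. Numbers mean gas-phase electronic energy, counted from the first minimum. The rotation passes over a saddle point 19.5 kcal/mol above the start. One starting conformer underlies the barrier.

B: What did the forecast say?

A: On the barrier the forecaster offered 15.5 kcal/mol, which is 4.0 kcal/mol too low.

B: And the end forms?

A: Counted from the start, the final form is 1.6 kcal/mol higher. The final form sits behind a return barrier of 17.9 kcal/mol. For the end minus the start the forecast was 0.5 kcal/mol, 1.1 kcal/mol too low.

B: What happens along the axis?

A: C5-N3 is 1.35 Å in the form it leaves, 1.42 Å at the transition state and 1.35 Å in the form it reaches. The forecast of 1.44 Å for the axis at the saddle point ended up 0.02 Å too long.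

B: And the atoms around it?

A: The total of the bond angles around N3 moves from 360° through about 335° at the saddle to 360°. C5-O2 is 1.23 Å in the form it leaves, 1.21 Å in the transition state and 1.23 Å in the form it reaches. C5-C6 reads 1.48 Å at the saddle point, against 1.50 Å in the form it leaves and 1.50 Å in the form it reaches.

B: How do the groups on N3 travel?

A: The dihedral angle O2-C5-N3-C4 runs from about 0° through 66° in the transition structure to about -175°. The torsion angle O2-C5-N3-C1 goes from about 180° through -60° in the transition structure to about 0°. At the saddle point both groups on N3 lean toward O2, one on each face of the carbonyl plane.

B: What about other saddle points?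

A: Just one of the two ways over the top was followed.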